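A ketone carbonyl and an amino group stand on the reacting carbons of `CC(C[CH:8](C)N)[C:2](C)=[O:4]>>CC1C[C:8](C)(N)[C:2]1(C)[OH:4]`: C2 is the carbonyl carbon, double-bonded to O4, and C8 is the carbon that carries the amino group. The steps of its class are taken from two public data sets and computed anew: those in which the same pattern of bonds between the same elements forms, breaks and changes in order.

The reactant is an open-chain amino ketone. Besides O4, C2 bears a methyl group and a methine carbon, and that methine carbon carries a methyl group of its own. The methine carbon is joined to a methylene group, and the methylene group is joined to C8. Two carbon atoms therefore stand between C2 and C8 in the chain, and neither of them is a reacting atom. C8 bears a methyl group, the amino group and one hydrogen atom, H8. The nitrogen keeps its bond to C8 on both sides of the reaction as drawn, and no atom carries a formal charge on either side. Reactant and product hold the same atoms, so one molecule changes its bonds here, with no second partner.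

H8 moves from carbon to oxygen: C8-H8 breaks and O4-H8 forms. In the same step C8-C2 forms, and C2-O4 drops to a single bond. At the saddle point, C2, O4, H8 and C8 make up a ring of four atoms.

The new C8-C2 bond closes a ring of four carbon atoms in the product. C2 now bears a hydroxyl group in place of the carbonyl oxygen, and C8 has a ring carbon where H8 stood.

Barriers from the minimum at the reactant end of the path, in electronic energy, in the gas phase, on geometries optimised at B3LYP-D3(BJ)/def2-SVP. From M06-2X/def2-TZVP to ωB97M-V/def2-TZVP this step's barrier goes from 85.5 kcal/mol to 85.3 kcal/mol: by -0.2 kcal/mol. In its class, 95 steps computed alike, the same change comes to -0.4 kcal/mol in the median and to between -1.8 kcal/mol and +0.6 kcal/mol in eight of ten: this step lies inside that span. A small median move, -0.4 kcal/mol: what counts on a next step of this class computed alike is the allowance, 1.4 kcal/mol around the barrier at M06-2X/def2-TZVP with the median added: it held in eight of ten or more of these steps. On this step itself 85.5 kcal/mol with the median added gives 85.1 kcal/mol, 0.2 kcal/mol from the 85.3 kcal/mol at ωB97M-V/def2-TZVP: within that allowance; without the median added the miss is 0.2 kcal/mol; this step is one of the 95 steps counted.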